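On seeing the two structures, the forecaster thought of a 1,3-dipolar cycloaddition in which nothing breaks outright. The drawn structures carry the bookkeeping. Partner A is `C[CH:6]=[N+:9]=[N-:5]`, which bears N5, C6 and N9, and partner B is `[CH2:1]=[CH:3]COC`, which bears C1 and C3. The labelled equation is `C[CH:6]=[N+:9]=[N-:5].COC[CH:3]=[CH2:1]>>COC[C@H:3]1[N:5]=[N:9][C@@H:6](C)[CH2:1]1`. C6-C1 forms and N5-C3 forms, and the product `COC[C@@H:3]1[CH2:1][C@H:6](C)[N:9]=[N:5]1` holds a ring of five atoms. C6 bears a methyl group, C3 bears the methoxymethyl group, and C1 is the unsubstituted methylene end of the alkene.

The forecaster judged the alkene to be electronically unactivated. It reasoned that the methyl group on C6 should make the dipole somewhat more nucleophilic at carbon. The governing interaction was expected to run from the filled orbital of the dipole to the empty orbital of the alkene. The forecaster pictured the first as weighted toward C6 and pictured the second as weighted toward C1. The forecaster concluded that the carbon-carbon contact should be tighter at the saddle point than the nitrogen-carbon contact, since the substituent on C3 was thought to weaken the latter. For the height of the barrier, the forecaster argued that neither partner should be strongly activated, so a middling value was expected. It reasoned that the alkyl groups on both reacting termini would push that value up a little. On the position of the saddle point, the forecaster reasoned that both new bonds would still be long, yet it pictured marked pyramidalisation at the termini. The forecaster concluded that the transition state should be central.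

Now the computed geometry. At the saddle point the reacting atoms form a ring of five atoms, and the path has a single stage. The optimised structure has a C6-C1 distance of 2.23 Å at the transition state, which becomes a C6-C1 distance of 1.54 Å at the product end of the path. For this carbon-carbon contact, the blind forecast of 2.20 Å for C6-C1 at the transition state is 0.03 Å shorter than the calculated value and counts as a hit. The nitrogen end shows an N5-C3 distance of 2.33 Å and reaches an N5-C3 distance of 1.50 Å at the product end of the path. The blind forecast of 2.45 Å for N5-C3 at the transition state is 0.12 Å longer than the calculated value and counts as a hit.

The energy comes next, and a convention is needed: barriers are counted from the complex of the two partners; unless something else is named they are given in enthalpy, in the gas phase, at M06-2X/def2-TZVP//B3LYP-D3(BJ)/def2-SVP. With the saddle point and the minima on both sides kept as optimised at B3LYP-D3(BJ)/def2-SVP, the barrier in enthalpy above the complex of the two partners in the gas phase comes to 12.7 kcal/mol at B3LYP-D3(BJ)/def2-SVP, 11.7 kcal/mol at PBE0-D3(BJ)/def2-SVP, 15.3 kcal/mol at ωB97X-D/def2-SVP, 16.5 kcal/mol at ωB97X-D/def2-TZVP and 16.1 kcal/mol at M06-2X/def2-TZVP. The continuum models were also tried: going from the gas phase to a conductor-like polarizable continuum model of toluene at B3LYP-D3(BJ)/def2-SVP, in electronic energy, moves the barrier, counted from the separated molecules, by 0.2 kcal/mol, which counts as about the same. The height to be judged is a 16.1 kcal/mol barrier in enthalpy above the complex of the two partners at M06-2X/def2-TZVP//B3LYP-D3(BJ)/def2-SVP in the gas phase. Set against it, the blind forecast of 21.0 kcal/mol for the barrier in enthalpy above the complex of the two partners at M06-2X/def2-TZVP//B3LYP-D3(BJ)/def2-SVP in the gas phase lies 4.9 kcal/mol over the calculated value. Beyond the saddle point the calculation finds a reaction energy of -33.3 kcal/mol in enthalpy between the minima at the two ends of the path at M06-2X/def2-TZVP//B3LYP-D3(BJ)/def2-SVP in the gas phase.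

What remains is how far the electrons have moved at the saddle point. In what comes next, by bond order is meant the Wiberg bond order in the IAO basis, by charge the IAO charge, at B3LYP-D3(BJ)/def2-SVP. In these terms, C6-C1 has made 35% of its change in bond order at the transition state, and N5-C3 has made 27% of its change in bond order. The bonds already present in the two partners show a C6-N9 bond order of 1.28, a C1-C3 bond order of 1.60 and an N9-N5 bond order of 2.28. As for charge passing between the molecules, partner A has given up 0.10 e of charge at the transition state. Over both new bonds, the two forming bonds have made 31% of their change in bond order on average at the transition state. Regarding the place of the saddle point on the path, the blind forecast that the transition state would be central does not hold: this is an early transition state.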